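Let us start at the reactant end, with nothing moved yet, and simply read what is on the board. The reactant is `C/C=[C:4](/C)[NH:1][C:8](N)=[O:6]`. N1 carries a hydrogen and sits between two carbons: on one side C4, the alkene carbon that also bears a methyl group, on the other side C8, the carbonyl carbon. C8 holds the oxygen O6 by a double bond and an amino group besides.

The product is `[H]/[N:1]=[C:8](\N)[O:6]/[C:4](C)=C\C`. Here the alkenyl group hangs on O6, and N1, still with its hydrogen, is doubly bonded to C8. So we can list what has to happen. C4-O6 forms. C4-N1 breaks. C8-N1 rises to a double bond, and C8-O6 drops to a single bond. The carbon C4 moves from the nitrogen to the oxygen across C8, and the reacting atoms N1, C8, O6 and C4 form a ring of four atoms at the transition state.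

What do we want to know as we walk along? How high is the climb? Where on the way does the transition state lie? And where do the two bonds at C4 stand at the points we stop at?

Two conventions go on the board, so that we all read the numbers alike. On energies, what follows is electronic energy at B3LYP-D3(BJ)/def2-SVP in the gas phase wherever nothing else is named, with each barrier counted from the minimum at the reactant end of the path. On bonding, bond orders are Wiberg bond orders in the IAO basis.

Our opening stop is close to the start of the stretch, and the things to look at are the gap between C4 and O6 and the bond that still ties C4 to N1. The calculation finds that at 2% of the stretch of the path in which the bonds change the electronic energy at B3LYP-D3(BJ)/def2-SVP in the gas phase is 20.5 kcal/mol above the minimum at the reactant end of the path, with C4-O6 at 2.28 Å (bond order 0.03), C4-N1 at 1.49 Å (0.95).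

Now we move on toward the top and ask for its place. In the calculation, the transition state lies at 57% of the stretch of the path in which the bonds change. As for its character, judged by how far the bond changes have come, the transition state is central. We keep our eyes on the two bonds at C4 at that very spot: at 57% of the stretch of the path in which the bonds change the electronic energy at B3LYP-D3(BJ)/def2-SVP in the gas phase is 66.9 kcal/mol above the minimum at the reactant end of the path, with C4-O6 at 1.83 Å (bond order 0.47), C4-N1 at 1.93 Å (0.45).

That brings us to the height of the climb. The path's own top corresponds to a 66.9 kcal/mol barrier in electronic energy above the minimum at the reactant end of the path at B3LYP-D3(BJ)/def2-SVP in the gas phase. A second energy on the same geometries yields a 65.7 kcal/mol barrier in electronic energy above the minimum at the reactant end of the path at ωB97M-V/def2-TZVP//B3LYP-D3(BJ)/def2-SVP in the gas phase.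

Is there any resting place on the way, any second hump? On that, the path has a single stage.

What remains is the product side. We go past the top and look once again at C4, now asking how it stands toward O6 and toward the nitrogen it is leaving. Computed there, at 77% of the stretch of the path in which the bonds change the electronic energy at B3LYP-D3(BJ)/def2-SVP in the gas phase is 56.6 kcal/mol above the minimum at the reactant end of the path, with C4-O6 at 1.66 Å (bond order 0.73), C4-N1 at 2.09 Å (0.18).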